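`C[O:5][C:1][CH2:7]c1ccccc1Cl`

I start from the left side of the drawing. C1 carries the methoxy oxygen O5 and is joined to C7, and it has no hydrogen of its own. C7 holds H7, a second hydrogen and a benzene ring. That ring has chlorine on the carbon next to the point of attachment. The whole step reads `C[O:5][C:1][CH2:7]c1ccccc1Cl>>C[O:5]/[CH:1]=[CH:7]/c1ccccc1Cl`.

The step drawn here, read from left to right, is a 1,2-shift of hydrogen in a singlet carbene.

Now I compare the two sides. H7 has to leave C7 and land on C1. So H7-C1 forms, H7-C7 breaks, and C7-C1 rises to a double bond. The chlorinated ring and the methyl group keep their drawn connections.

What do I need to settle? How high is the saddle point of this shift? How far does that height move when I change the kind of energy? What happens when I change the method on the same geometries? And where does the path end?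

I fix my convention here: barriers are counted from the reactant at its lowest located minimum; unless something else is named they are given in electronic energy, in the gas phase, at ωB97M-V/def2-TZVP//B3LYP-D3(BJ)/def2-SVP. For this shift the calculation finds a barrier of 21.2 kcal/mol in electronic energy above the reactant at its lowest located minimum at ωB97M-V/def2-TZVP//B3LYP-D3(BJ)/def2-SVP in the gas phase.

I take the kinds of energy one at a time. Zero-point energy comes in now, and I get a barrier of 19.3 kcal/mol in electronic energy with zero-point energy above the reactant at its lowest located minimum at ωB97M-V/def2-TZVP//B3LYP-D3(BJ)/def2-SVP in the gas phase. I repeat that move on the geometry's own method: going from electronic energy to electronic energy with zero-point energy at B3LYP-D3(BJ)/def2-SVP in the gas phase lowers the barrier, counted from the reactant at its lowest located minimum, by 1.9 kcal/mol.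

Enthalpy is next, with a barrier of 19.0 kcal/mol in enthalpy above the reactant at its lowest located minimum at ωB97M-V/def2-TZVP//B3LYP-D3(BJ)/def2-SVP in the gas phase. The same move on the geometry's own method: going from electronic energy to enthalpy at B3LYP-D3(BJ)/def2-SVP in the gas phase lowers the barrier, counted from the reactant at its lowest located minimum, by 2.2 kcal/mol.

The free energy of activation is the difference in Gibbs free energy between the saddle point and the reactant, the quantity that enters a rate constant through its exponential.

Harmonic modes come first, and I write down a barrier of 19.8 kcal/mol in free energy (harmonic, 1 atm) above the reactant at its lowest located minimum at ωB97M-V/def2-TZVP//B3LYP-D3(BJ)/def2-SVP in the gas phase. Changing the standard state gives a barrier of 19.8 kcal/mol in free energy (harmonic, 1 M) above the reactant at its lowest located minimum at ωB97M-V/def2-TZVP//B3LYP-D3(BJ)/def2-SVP in the gas phase. Now I treat the low modes differently, and I arrive at a barrier of 19.5 kcal/mol in free energy (low modes after Grimme, 1 atm) above the reactant at its lowest located minimum at ωB97M-V/def2-TZVP//B3LYP-D3(BJ)/def2-SVP in the gas phase. With the other standard state I note a barrier of 19.5 kcal/mol in free energy (low modes after Grimme, 1 M) above the reactant at its lowest located minimum at ωB97M-V/def2-TZVP//B3LYP-D3(BJ)/def2-SVP in the gas phase. On the geometry's own method, going from electronic energy to free energy (low modes after Grimme, 1 atm) at B3LYP-D3(BJ)/def2-SVP in the gas phase lowers the barrier, counted from the reactant at its lowest located minimum, by 1.7 kcal/mol.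

Now I keep the structures and swap the method. On the geometries optimised at B3LYP-D3(BJ)/def2-SVP, the saddle point's and those of the minima on both sides, the barrier in electronic energy above the reactant at its lowest located minimum in the gas phase comes to 19.4 kcal/mol at B3LYP-D3(BJ)/def2-SVP, 18.5 kcal/mol at PBE0-D3(BJ)/def2-TZVP, 21.2 kcal/mol at ωB97X-D/6-311+G(d,p), 20.9 kcal/mol at ωB97X-D/def2-TZVP and 21.2 kcal/mol at ωB97M-V/def2-TZVP. I take each change in turn. First, in electronic energy in the gas phase, the change from B3LYP-D3(BJ)/def2-SVP to PBE0-D3(BJ)/def2-TZVP//B3LYP-D3(BJ)/def2-SVP moves the barrier, counted from the reactant at its lowest located minimum, by 0.9 kcal/mol, which counts as about the same. Second, in electronic energy in the gas phase, the change from B3LYP-D3(BJ)/def2-SVP to ωB97X-D/6-311+G(d,p)//B3LYP-D3(BJ)/def2-SVP raises the barrier, counted from the reactant at its lowest located minimum, by 1.8 kcal/mol. Third, in electronic energy in the gas phase, the change from B3LYP-D3(BJ)/def2-SVP to ωB97X-D/def2-TZVP//B3LYP-D3(BJ)/def2-SVP raises the barrier, counted from the reactant at its lowest located minimum, by 1.5 kcal/mol.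

Continuum solvent comes last, with two solvents and two models. I begin with one model: going from the gas phase to a conductor-like polarizable continuum model of acetonitrile at B3LYP-D3(BJ)/def2-SVP, in electronic energy, moves the barrier, counted from the reactant at its lowest located minimum, by 0.7 kcal/mol, which counts as about the same. I stay with that solvent and take the other model: going from the gas phase to the SMD (solvation model based on density) continuum model of acetonitrile at B3LYP-D3(BJ)/def2-SVP, in electronic energy, moves the barrier, counted from the reactant at its lowest located minimum, by 0.4 kcal/mol, which counts as about the same. I move to the second solvent: going from the gas phase to a conductor-like polarizable continuum model of toluene at B3LYP-D3(BJ)/def2-SVP, in electronic energy, moves the barrier, counted from the reactant at its lowest located minimum, by 0.4 kcal/mol, which counts as about the same. One entry remains: going from the gas phase to the SMD (solvation model based on density) continuum model of toluene at B3LYP-D3(BJ)/def2-SVP, in electronic energy, moves the barrier, counted from the reactant at its lowest located minimum, by 0.2 kcal/mol, which counts as about the same.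

Where does the step lead? The path has a reaction energy of -54.1 kcal/mol in electronic energy between the minima at the two ends of the path at B3LYP-D3(BJ)/def2-SVP in the gas phase. The path also has a reaction energy of -48.8 kcal/mol in electronic energy between the minima at the two ends of the path at ωB97M-V/def2-TZVP//B3LYP-D3(BJ)/def2-SVP in the gas phase.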